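Hydrogen is the one substituent on each reacting atom of `[NH:9]=[NH+:7][NH-:2].[CH:1]#[CH:8]>>[NH:9]1[NH:7][NH:2][CH:8]=[CH:1]1`: N9, N7 and N2 each carry one, as do C1 and C8. The step drawn here, read from left to right, is a 1,3-dipolar cycloaddition of an azimine to an alkyne. The azimine `[NH:9]=[NH+:7][NH-:2]` is an open chain of three nitrogen atoms, with N9 doubly bonded to N7 and N7 singly bonded to N2; the central atom N7 bears the positive formal charge and the end atom N2 the negative one. The alkyne `[CH:1]#[CH:8]` is ethyne, with a triple bond between C1 and C8. Two bonds form: N9-C1 joins one end of the nitrogen chain to one carbon, and N2-C8 joins the other end to the other carbon. N9-N7 drops to a single bond, and C1-C8 drops to a double bond. The product `[NH:9]1[NH:7][NH:2][CH:8]=[CH:1]1` is an uncharged ring of N9, N7, N2, C8 and C1. One level serves throughout, B3LYP-D3(BJ)/def2-SVP, and the energies are electronic; barriers are heights above the separated molecules; no structure was relaxed in a solvent model: each such model acts on the gas-phase geometries as they are. This step's barrier is 11.0 kcal/mol in the gas phase and 14.7 kcal/mol in a conductor-like polarizable continuum model of acetonitrile; that makes a shift of +3.7 kcal/mol. Taking the 406 counted steps of the class together, a median shift of +3.6 kcal/mol is found, and a span of +1.4 kcal/mol to +5.9 kcal/mol for eight of ten; this step belongs to those counted and lies within that span. Where a further step of this class comes in, the class's rule gives that step's barrier in the conductor-like model of acetonitrile as the one in the gas phase plus 3.6 kcal/mol, plus or minus 2.3 kcal/mol, the farthest that the span runs from its median; what the margin covers is the shift's spread among the counted steps, not a model's error; more than half of the median shift is margin here (2.3 kcal/mol of 3.6 kcal/mol): the direction carries to a further step, the size much less so. This step's barrier by the rule is 11.0 kcal/mol plus 3.6 kcal/mol, which is 14.6 kcal/mol; computed in the conductor-like model of acetonitrile, the barrier is 14.7 kcal/mol, and that leaves 0.1 kcal/mol, inside the margin; had nothing been added, 3.7 kcal/mol would lie between the two.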